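The forecaster reasoned from `C(/[CH:9]=[CH:6]/c1ccc(OCc2ccccc2)cc1)(=O)NO.[CH:8]1C[CH:5]=[CH:2][CH:1]=1.c1c(cc(cc1NC(=S)NC1CCCCC1)C(F)(F)F)C(F)(F)F>>c1(ccccc1)COc1ccc(cc1)[C@H:6]1[C@H:5]2[CH:2]=[CH:1][C@H:8](C2)[C@@H:9]1C(=O)NO.c1(NC(=S)NC2CCCCC2)cc(cc(c1)C(F)(F)F)C(F)(F)F` that the aryl cyclohexyl thiourea would not be consumed. This is a Diels-Alder reaction of an unsaturated carbonyl compound with a thiourea beside it. The forecaster had the structures, the changing bonds, the method and the questions, but no number.

Reading the drawing, C6 carries the aryl ring and C9 carries the carbonyl group. C5 and C8 are the two ends of the diene in the cyclopentadiene. C6-C5 and C9-C8 form. C9-C6, C5-C2 and C1-C8 each drop to a single bond, and C2-C1 becomes double.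

The forecaster reasoned that the two nitrogen-hydrogen groups of the thiourea would bind the carbonyl oxygen of the substrate. It thought this binding would draw electron density away and lower the acceptor orbital of the alkene. The forecaster assumed that the electron-poor aryl ring of the thiourea would strengthen the binding. Against that help, the aryl group on C6 should cost conjugation as C6 pyramidalised. The forecaster argued that the para benzyloxy group would donate electrons into the alkene and make it a poorer acceptor. The forecaster judged the barrier by setting that penalty against the help from the thiourea, which should offset only part of it.

For the geometry, the forecaster reasoned that the carbonyl group would polarise the alkene and make C6 the electrophilic end. It argued that this would favour a shorter C6-C5 than C9-C8 in the transition structure. The forecaster thought the aryl group on C6 would resist losing its conjugation and temper that difference.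

Both energies and geometries are those of OrbMol v2, a neural network potential. The potential was built to copy ωB97M-V/def2-TZVPD. A small network trained on related steps at the potential's target DFT level corrected geometries and energies alike. The scale is gas-phase electronic energy, from the starting minimum; at the reactant end the molecules form a single complex.

The height of the step comes first. The calculation shows a 21.2 kcal/mol barrier. The blind guess of 19.0 kcal/mol for the barrier turned out 2.2 kcal/mol too low. The start is one located arrangement of the partners, in one conformer, which need not be the lowest.

The energy of the whole step is next, with an energy of reaction of -20.5 kcal/mol from start to end of the path, the products staying together as one complex.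

Now the bonds themselves. The Wiberg bond orders come from GFN2-xTB. On the diene side, the computed structure has a C5-C2 bond order of 1.45 in the transition state, a C2-C1 bond order of 1.39 and a C1-C8 bond order of 1.49. The alkene of the substrate shows a C9-C6 bond order of 1.41. The two new bonds stand at a C6-C5 bond order of 0.34 and a C9-C8 bond order of 0.27.

Distances remain. The finished ring bonds come in at a C6-C5 distance of 1.57 Å at the path's end and a C9-C8 distance of 1.57 Å at the product end. The bond to the aryl-bearing carbon shows C6-C5 of length 2.15 Å at the saddle point. The guess of 2.12 Å for C6-C5 turned out 0.03 Å too short. The bond to the carbonyl-bearing carbon shows a C9-C8 distance of 2.27 Å at the saddle. The forecast of 2.42 Å for C9-C8 proved 0.15 Å too long. A hydrogen bond that is not drawn joins a hydrogen on nitrogen of the aryl cyclohexyl thiourea to a carbonyl oxygen at all three points. The carbonyl group on the alkene lies away from the diene (exo), and the other approach is not told here.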